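`FC(F)(F)[C:5]#[N+:9][O-:6].COC[CH:4]=[CH2:8]`

Two bonds have to be made: C5-C4 forms, and O6-C8 forms. No bond is marked as breaking. I start there and read the rest off the drawings.

The one partner is `FC(F)(F)[C:5]#[N+:9][O-:6]`. C5 carries the trifluoromethyl group and is drawn with a triple bond to N9. N9 has the formal positive charge, O6 the negative one. The other partner is `COC[CH:4]=[CH2:8]`. C4 carries the methoxymethyl group, C8 is the methylene end of the alkene.

Now I join them. C5 goes to the substituted carbon C4. O6 goes to C8. In the drawn product, `COC[C@H:4]1[C:5](C(F)(F)F)=[N:9][O:6][CH2:8]1`, C5-N9 drops to a double bond. C4-C8 drops to a single bond. The formal charges are gone. The product holds a ring of five members, and C4 is now a stereocentre next to the carbon that bears the trifluoromethyl group.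

At the saddle point the reacting atoms C4, C5, N9, O6 and C8 form a ring of five atoms. That structure, and the minima on both sides of it, were optimised at B3LYP-D3(BJ)/def2-SVP. All other levels are single points on those geometries.

What do I want to know? How high is the barrier at the level of the geometry? What does each other level give for it? Which way, and by how much, is each shift?

I need a convention for that: energies are given in electronic energy at B3LYP-D3(BJ)/def2-SVP in the gas phase, unless something else is named, and a barrier is counted from the separated molecules.

I take the geometry's own level to begin with. The calculation finds a barrier in electronic energy above the separated molecules at B3LYP-D3(BJ)/def2-SVP in the gas phase that comes to 5.2 kcal/mol. For the whole step it finds a -50.9 kcal/mol reaction energy in electronic energy between the separate, relaxed molecules of the two sides at B3LYP-D3(BJ)/def2-SVP in the gas phase.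

Next I keep the name of the functional and go to the other basis set. On the same geometries I obtain a barrier in electronic energy above the separated molecules at B3LYP-D3(BJ)/6-31G(d)//B3LYP-D3(BJ)/def2-SVP in the gas phase that comes to 3.2 kcal/mol. As for the shift, in electronic energy in the gas phase, the change from B3LYP-D3(BJ)/def2-SVP to B3LYP-D3(BJ)/6-31G(d)//B3LYP-D3(BJ)/def2-SVP lowers the barrier, counted from the separated molecules, by 2.0 kcal/mol.

Then the level whose name lacks the dispersion term. I get a barrier in electronic energy above the separated molecules at B3LYP/6-31G(d)//B3LYP-D3(BJ)/def2-SVP in the gas phase that comes to 10.0 kcal/mol. Against the starting level, in electronic energy in the gas phase, the change from B3LYP-D3(BJ)/def2-SVP to B3LYP/6-31G(d)//B3LYP-D3(BJ)/def2-SVP raises the barrier, counted from the separated molecules, by 4.8 kcal/mol.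

Now the second family of names, beginning with the basis set of the geometry. On those geometries there is a barrier in electronic energy above the separated molecules at ωB97X-D/def2-SVP//B3LYP-D3(BJ)/def2-SVP in the gas phase that comes to 8.9 kcal/mol. For this one, in electronic energy in the gas phase, the change from B3LYP-D3(BJ)/def2-SVP to ωB97X-D/def2-SVP//B3LYP-D3(BJ)/def2-SVP raises the barrier, counted from the separated molecules, by 3.7 kcal/mol.

On to its other basis set. Computed there is a barrier in electronic energy above the separated molecules at ωB97X-D/6-311+G(d,p)//B3LYP-D3(BJ)/def2-SVP in the gas phase that comes to 10.1 kcal/mol. In this case, in electronic energy in the gas phase, the change from B3LYP-D3(BJ)/def2-SVP to ωB97X-D/6-311+G(d,p)//B3LYP-D3(BJ)/def2-SVP raises the barrier, counted from the separated molecules, by 4.9 kcal/mol.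

One level is left. It comes with a barrier in electronic energy above the separated molecules at ωB97M-V/def2-TZVP//B3LYP-D3(BJ)/def2-SVP in the gas phase that comes to 10.2 kcal/mol. The reaction energy there is a -57.2 kcal/mol reaction energy in electronic energy between the separate, relaxed molecules of the two sides at ωB97M-V/def2-TZVP//B3LYP-D3(BJ)/def2-SVP in the gas phase. And for the shift, in electronic energy in the gas phase, the change from B3LYP-D3(BJ)/def2-SVP to ωB97M-V/def2-TZVP//B3LYP-D3(BJ)/def2-SVP raises the barrier, counted from the separated molecules, by 5.0 kcal/mol.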